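Two bonds have to break in `O=[c:7]1[o:4][c:8](-c2ccccc2)[n:3][n:9]1C(F)(F)F>>O=[C:7]=[O:4].FC(F)(F)[N-:9][N+:3]#[C:8]c1ccccc1`: C8-O4 and N9-C7, and no bond forms between atoms that start apart.

The step drawn here, read from left to right, is a loss of carbon dioxide from a 1,3,4-oxadiazol-2(3H)-one to a nitrile imine.

The left side is one neutral molecule built on a five-membered ring of two carbons, two nitrogens and one oxygen. Going round by label: C7 is bonded to O4 and N9 and carries a carbonyl oxygen outside the ring, an atom with no label of its own; O4 links on to C8, C8 to N3, and N3 to N9, which closes back on C7. Beyond the ring, C8 bears a phenyl group and N9 bears a trifluoromethyl group. N3 has no substituent.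

The right side is two separate molecules. One is `O=[C:7]=[O:4]`, with C7 in the middle between O4 and the unlabelled oxygen. C7-O4 rises to a double bond. The other is `FC(F)(F)[N-:9][N+:3]#[C:8]c1ccccc1`, an open chain in which N3 links C8 and N9, joined to C8 by a triple bond and to N9 by a single bond. N3 bears a formal positive charge and N9 a formal negative one. Counting neighbours across the arrow, C7, C8 and N9 each go from three to two, and O4 goes from two to one.

Both levels are run on one set of geometries, from B3LYP-D3(BJ)/def2-SVP; by reaction energy is meant the difference between the separate, relaxed molecules of the two sides; the energies are electronic, in the gas phase. The reaction energy of this step is 34.9 kcal/mol at M06-2X/def2-TZVP, 38.3 kcal/mol at ωB97M-V/def2-TZVP, a shift of +3.4 kcal/mol. Over 111 counted steps of this class, the median shift is +2.5 kcal/mol and eight of ten fall between +1.6 kcal/mol and +3.8 kcal/mol; among those counted, this step lies inside that span. With a further step of this class in hand, add 2.5 kcal/mol to its reaction energy at M06-2X/def2-TZVP to estimate the one at ωB97M-V/def2-TZVP, usually to within 1.3 kcal/mol, that span's farthest reach from its median; the margin is on the shift between the two levels alone, not on how accurate either level is. Worked on this step, 34.9 kcal/mol plus 2.5 kcal/mol makes 37.4 kcal/mol, where ωB97M-V/def2-TZVP gives 38.3 kcal/mol, a gap of 0.9 kcal/mol, inside the margin.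

How often such an estimate holds was counted on some computed cases of the class; for further cases it may hold less often.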